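Student: How does the carbon of methanediol add to the carbonyl group of glycolaldehyde when nothing helps the hydrogen across, and how high is the climb?

Let us start from what the drawings show. The first partner is `O[CH2:5]O`. Its carbon C5 bears two hydroxyl groups and the hydrogen H5. The second partner is `OC[CH:2]=[O:1]`. Its carbonyl carbon C2 is double-bonded to O1 and carries a hydroxymethyl group. The product is `OC[CH:2]([OH:1])[CH:5](O)O`. Comparing the two sides tells us what has to happen. C5-C2 forms, H5-O1 forms, and C5-H5 breaks, while C2-O1 drops to a single bond. The reacting atoms C5, H5, O1 and C2 form a ring of four atoms at the transition state.

A forecaster who saw only these structures tried to picture the course. The forecaster reasoned that a hydrogen moving inside so small a ring would find poor angles. It reasoned that neither partner brings a charge or a catalyst, so the cost should be high. The hydroxyl groups on C5 and the hydroxymethyl group on C2 were expected to change that cost only slightly. On the sequence, the forecaster pictured the two carbons joining first, with the hydrogen expected to leave C5 afterwards. It thought that C5-H5 would have to stretch before H5 could come within bonding reach of O1, so the breaking should run ahead of the forming of H5-O1. The forecaster argued that the hydrogen shift would be the costly part and would come after the carbons had met, so the transition state should look like the product. The forecaster concluded that the path would run in two parts through one saddle point.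

Now we follow the computed path. Two conventions come before any number: energies are given in electronic energy at B3LYP-D3(BJ)/def2-SVP in the gas phase, unless something else is named, and a barrier is counted from the complex of the two partners, and by bond order is meant the Wiberg bond order in the IAO basis.

Look at the reactant end of the stretch, and ask where the four ring atoms stand and what the energy is there: 3% into the stretch of the path in which the bonds change, the electronic energy at B3LYP-D3(BJ)/def2-SVP in the gas phase stands at 29.1 kcal/mol above the complex of the two partners; C5-C2 is 2.42 Å long (bond order 0.03), H5-O1 is 1.89 Å long (0.00), C5-H5 is 1.07 Å long (0.81).

Next, where does the top of the path lie? The transition state lies at 65% of the stretch of the path in which the bonds change. There the calculation finds an 81.1 kcal/mol barrier in electronic energy above the complex of the two partners at B3LYP-D3(BJ)/def2-SVP in the gas phase. A single-point energy on the same geometry yields an 81.9 kcal/mol barrier in electronic energy above the complex of the two partners at ωB97M-V/def2-TZVP//B3LYP-D3(BJ)/def2-SVP in the gas phase. On the height, the blind forecast of 42.0 kcal/mol for the barrier in electronic energy above the complex of the two partners at B3LYP-D3(BJ)/def2-SVP in the gas phase came out 39.1 kcal/mol too low.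

What about the character of that top? The blind forecast that the transition state would be late does not hold: judged by how far the bond changes have come, the transition state is central.

Two comparisons of the bonds can be made at the saddle point: at the transition state, C5-C2 is less advanced than C5-H5, and C5-H5 is further along than H5-O1 at the transition state. Judged at that point, the forecast that the two carbons would join before the hydrogen left C5 does not hold. For the sequence along the whole path, the blind forecast that C5-H5 would change before H5-O1 along the path has the calculation leaning its way: C5-H5 is ahead at the transition state, though it does not lead by enough on every measure for a firm call. Regarding the shape of the path, the forecast that the path would run in two stages does not hold: along the path the bonds change in one stage.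

Finally turn to the product end, and look at the same three distances and their bond orders once more: 98% into the stretch of the path in which the bonds change, the electronic energy at B3LYP-D3(BJ)/def2-SVP in the gas phase stands at 31.4 kcal/mol above the complex of the two partners; C5-C2 is 1.97 Å long (bond order 0.81), H5-O1 is 0.97 Å long (0.82), C5-H5 is 2.11 Å long (0.01).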